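Look at the drawing with me, and start with the groups at the reacting atoms: `C=C[N:1]=[N+:7]=[N-:3].CCC(=O)/[CH:4]=[CH:2]\C>>C=C[N:1]1[N:7]=[N:3][C@H:2](C)[C@@H:4]1C(=O)CC`. What sits on the azide? N1 carries a vinyl group, N3 is the terminal nitrogen, and N7 stands between them. What sits on the alkene? C4 carries the carbonyl carbon of an ethyl ketone, and C2 carries a methyl group. As drawn, from left to right, this step is a 1,3-dipolar cycloaddition of an azide to an alkene.

Now take the left side as a whole. It holds two molecules: the azide, in which N7 bears a formal plus and N3 a formal minus, and the ketone, whose C4-C2 double bond is drawn cis. What stands on the right? One molecule, `C=C[N:1]1[N:7]=[N:3][C@H:2](C)[C@@H:4]1C(=O)CC`, with a five-membered ring of N1, N7, N3, C2 and C4 and no formal charges. Which bonds are new there? Two: N1-C4 joins the vinyl-bearing nitrogen to the ketone-bearing carbon, and N3-C2 joins the terminal nitrogen to the methyl-bearing carbon. Which bonds are gone? As drawn, none breaks outright. N1-N7 drops to a single bond, and C4-C2 drops to a single bond. And what is new at the carbons? C2 and C4 are both stereocentres in the product as drawn.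

Both reaction energies are taken between the separate, relaxed molecules of the two sides, the reactant side's energy being taken off the product side's; the class is one in which two molecules become one; a single level serves throughout, B3LYP-D3(BJ)/def2-SVP in the gas phase, for geometries and harmonic frequencies too; each species counts as an ideal gas at 1 atm, 298.15 K. The electronic reaction energy of this step, -28.9 kcal/mol, becomes -10.9 kcal/mol in free energy: the correction amounts to +18.0 kcal/mol. The entropy term alone comes to +15.1 kcal/mol: the product is one molecule where two moved and turned freely, and that motion is now vibration; beside the entropy term stands +2.9 kcal/mol of zero-point energy and thermal enthalpy. Over all 22,021 computed steps in which two molecules become one, whatever their class, none larger than 28 non-hydrogen atoms, +18.1 kcal/mol is the median correction, and from +16.1 kcal/mol to +19.7 kcal/mol lie four in five; for a similar step of a class not counted here: add 18.1 kcal/mol to its electronic reaction energy; margin 2.0 kcal/mol. That count is mostly of cycloadditions, though, and a whole class of any kind can lie outside its margin, often at about 15 kcal/mol. Counting this class alone, 636 steps give a median correction of +17.5 kcal/mol, four in five between +16.6 kcal/mol and +18.5 kcal/mol; this step lies inside that range. The reaction energy in free energy of a further step of this class is estimated by its electronic reaction energy plus 17.5 kcal/mol, the margin being 1.0 kcal/mol, that range's farthest reach from its median; such a margin covers the correction alone and says nothing of how accurate either reaction energy is. On this step, by the count of molecules alone, -28.9 kcal/mol plus 18.1 kcal/mol gives -10.8 kcal/mol, 0.1 kcal/mol from the computed -10.9 kcal/mol: inside the count's margin of 2.0 kcal/mol. The class's rule yields -28.9 kcal/mol plus 17.5 kcal/mol, that is -11.4 kcal/mol, and leaves 0.5 kcal/mol to the computed -10.9 kcal/mol: inside the class's margin of 1.0 kcal/mol; the nearer estimate is the coarser one.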